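The bonds to be made and broken in `CC(=O)[N:7]=[S@@:3](c1ccccc1F)[CH2:1][C:2](C)=[CH2:9]>>CC(=O)[N:7]([CH2:9][C:2](C)=[CH2:1])[S:3]c1ccccc1F` are C9-N7 and C1-S3. As drawn, from left to right, this step is a [2,3] rearrangement of an allyl sulfilimine to an N-allyl sulfenamide.

The reactant is a sulfilimine. Its sulfur, S3, carries a double bond to N7, a phenyl ring with a fluorine ortho to sulfur, and the methylene carbon C1. N7 bears an acetyl group, and S3 is its other partner. C1 is attached to C2, which holds a methyl group and a double bond to the terminal methylene carbon C9. C1 and C9 each carry two hydrogens. Read along the chain, the reacting atoms run N7, S3, C1, C2, C9, and the two ends of that chain, N7 and C9, share no bond. S3 is drawn with a defined configuration.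

The product is a sulfenamide. Its nitrogen, N7, is three-connected and holds the acetyl group, S3 and C9. S3 has two neighbours, N7 and the fluorinated ring, and the sulfur-nitrogen bond is drawn single. No configuration is drawn at this sulfur. C9 is now a methylene carbon bound to N7 and C2. On this side the chain reads S3, N7, C9, C2, C1.

C9-N7 is the new bond, and C1-S3 is lost. C2-C1 rises to a double bond, and C1 is the terminal methylene carbon of the product. C9-C2 drops to a single bond. No formal charge is drawn on either side.

A reaction energy is the difference between the reactant and the product, each at its lowest located minimum; the geometries come from B3LYP-D3(BJ)/def2-SVP and stay the same at both levels; electronic energies in the gas phase are used throughout. At M06-2X/def2-TZVP this step's reaction energy is -25.5 kcal/mol; at ωB97M-V/def2-TZVP it is -23.9 kcal/mol: the reaction energy shifts by +1.6 kcal/mol. Among the 70 steps counted for this class, the median shift is +1.2 kcal/mol, with eight of ten between +0.4 kcal/mol and +1.8 kcal/mol; among those counted, this step lies inside that span. For a further step of this class, the reaction energy at ωB97M-V/def2-TZVP is estimated as the one at M06-2X/def2-TZVP plus 1.2 kcal/mol, with a margin of 0.8 kcal/mol (how far that span reaches from its median); such a margin covers the move from one level to the other and says nothing of the error left at the second; a margin of more than half the median (0.8 kcal/mol on 1.2 kcal/mol) leaves the sign of the shift settled in eight cases of ten and its size open between +0.4 kcal/mol and +1.8 kcal/mol: what carries over is which way, not how far. Worked on this step, -25.5 kcal/mol plus 1.2 kcal/mol makes -24.3 kcal/mol, where ωB97M-V/def2-TZVP gives -23.9 kcal/mol; the difference, 0.4 kcal/mol, is inside the margin; if the 1.2 kcal/mol is left out, the gap comes to 1.6 kcal/mol.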